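Five atoms make up the ring in which the bonds change at the saddle point of this reaction: `CCC/[C:6](C)=[S+:9]/[O-:2].FC(F)(F)C[C:8]#[CH:4]>>CCC[C@:6]1(C)[S:9][O:2][CH:4]=[C:8]1CC(F)(F)F`. They are C6, S9 and O2 of the sulfine `CCC/C(C)=[S+]/[O-]`, with C8 and C4 of the alkyne `C#CCC(F)(F)F`. The step drawn here, read from left to right, is a 1,3-dipolar cycloaddition of a sulfine (a thiocarbonyl oxide) to an alkyne.

Start with what the drawing shows. C6 carries a methyl group and a propyl chain and is double-bonded to S9. S9 holds the positive charge and is bonded to O2, which holds the negative charge. On the alkyne, C8 bears a methylene group joined to the trifluoromethyl group, and C4 is the end carbon with its hydrogen. In the product, C6-C8 forms and O2-C4 forms, so two new bonds close the ring. C6-S9 drops to a single bond. C8-C4 is drawn triple in the reactant and double in the product. S9 and O2 stay joined, and the product is drawn with no formal charges.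

The saddle point and the minima on both sides were optimised at B3LYP-D3(BJ)/def2-SVP. Three things are open for anyone planning around this step. How high is the barrier? How much energy comes out on the way to the product? And how far do those two numbers differ when the same structures are taken to other levels?

For the energies, unless something else is named, an energy here is an electronic energy at B3LYP-D3(BJ)/def2-SVP in the gas phase, and a barrier is counted from the separated molecules. The calculation gives a 15.5 kcal/mol barrier in electronic energy above the separated molecules at B3LYP-D3(BJ)/def2-SVP in the gas phase. For the whole step it finds a reaction energy of -59.7 kcal/mol in electronic energy between the separate, relaxed molecules of the two sides at B3LYP-D3(BJ)/def2-SVP in the gas phase.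

Each further level is a single point on those same geometries. Take M06-2X/6-311+G(d,p) next. This single point puts the saddle point at a 20.6 kcal/mol barrier in electronic energy above the separated molecules at M06-2X/6-311+G(d,p)//B3LYP-D3(BJ)/def2-SVP in the gas phase. The step as a whole comes out with a reaction energy of -56.4 kcal/mol in electronic energy between the separate, relaxed molecules of the two sides at M06-2X/6-311+G(d,p)//B3LYP-D3(BJ)/def2-SVP in the gas phase. As for the shift, going from B3LYP-D3(BJ)/def2-SVP to M06-2X/6-311+G(d,p)//B3LYP-D3(BJ)/def2-SVP, in electronic energy in the gas phase, raises the barrier, counted from the separated molecules, by 5.1 kcal/mol.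

Now change the functional and keep the basis set. The same structures show a 22.6 kcal/mol barrier in electronic energy above the separated molecules at ωB97X-D/6-311+G(d,p)//B3LYP-D3(BJ)/def2-SVP in the gas phase. The two sides of the reaction stand apart by a reaction energy of -54.8 kcal/mol in electronic energy between the separate, relaxed molecules of the two sides at ωB97X-D/6-311+G(d,p)//B3LYP-D3(BJ)/def2-SVP in the gas phase. Here, going from B3LYP-D3(BJ)/def2-SVP to ωB97X-D/6-311+G(d,p)//B3LYP-D3(BJ)/def2-SVP, in electronic energy in the gas phase, raises the barrier, counted from the separated molecules, by 7.0 kcal/mol.

Then keep that functional and change the basis set. The saddle point now stands at a 28.1 kcal/mol barrier in electronic energy above the separated molecules at ωB97X-D/def2-TZVP//B3LYP-D3(BJ)/def2-SVP in the gas phase. The product side comes with a reaction energy of -44.9 kcal/mol in electronic energy between the separate, relaxed molecules of the two sides at ωB97X-D/def2-TZVP//B3LYP-D3(BJ)/def2-SVP in the gas phase. For this last pair of levels, going from B3LYP-D3(BJ)/def2-SVP to ωB97X-D/def2-TZVP//B3LYP-D3(BJ)/def2-SVP, in electronic energy in the gas phase, raises the barrier, counted from the separated molecules, by 12.5 kcal/mol.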